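`C[Si](C)(C)[C:8]1=[CH:9][C:7](=[O:10])[C:6](=[O:2])[O:5]1>>C[Si](C)(C)[C:8]([CH:9]=[C:7]=[O:10])=[O:5].[C-:6]#[O+:2]`

`Cl[C:8]1=[CH:9][C:7](=[O:10])[C:6](=[O:2])[O:5]1>>Cl[C:8]([CH:9]=[C:7]=[O:10])=[O:5].[C-:6]#[O+:2]`

Read from left to right, both reactions drawn here are of one class: each is a loss of carbon monoxide from a furan-2,3-dione to an alpha-oxoketene.

The trimethylsilyl member and the chloro member share one five-membered ring of four carbon atoms and one oxygen atom. Going round this ring, O5 is joined to C6, C6 to C7, C7 to C9, C9 to C8, and C8 back to O5. Outside the ring, C6 carries the carbonyl oxygen O2 and C7 carries the carbonyl oxygen O10, while C9 bears a hydrogen. In both reactions two bonds break, O5-C6 and C6-C7, and none forms. These two breaks remove C6 from the ring with O2 still attached. The ring opens to a chain in which O5-C8 rises to a double bond, C7-C9 rises to a double bond, and C9-C8 drops to a single bond; in the departing fragment, C6-O2 rises to a triple bond. The one group that is changed sits on C8: a trimethylsilyl group, attached through silicon, in the trimethylsilyl member, and a chlorine atom in the chloro member. C8 keeps this group from start to end. None of the breaking bonds ends on C8, which stands next to O5, the atom whose bond to C6 breaks. The products of each reaction are carbon monoxide, made up of C6 and O2, and an alpha-oxoketene, with the changed group on its carbonyl carbon C8.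

The two barriers have the same kind of zero: the reactant at its lowest located minimum; the barriers are given in electronic energy, all of them at B3LYP-D3(BJ)/def2-SVP; at 1.0 kcal/mol or less a gap counts as too close to call; no structure is optimised anew in the solvent model: the geometries are the gas-phase ones. The barriers in the gas phase are 29.7 kcal/mol for the trimethylsilyl member and 17.6 kcal/mol for the chloro member; the gap is 12.1 kcal/mol, and the lower barrier is the chloro member's. In a conductor-like polarizable continuum model of acetonitrile one finds a barrier of 33.1 kcal/mol for the trimethylsilyl member and of 19.7 kcal/mol for the chloro member; the gap is 13.4 kcal/mol, and the lower barrier is the chloro member's. Between the gas phase and the conductor-like model of acetonitrile the two barriers move by +3.4 kcal/mol (the trimethylsilyl member) and +2.1 kcal/mol (the chloro member); the gap, the chloro member's barrier less the trimethylsilyl member's, goes from -12.1 kcal/mol to -13.4 kcal/mol: a move of 1.3 kcal/mol. Across 345 counted pairs of 238 reactions in this class, a barrier's move has a median size of 3.0 kcal/mol, a gap's move one of 0.4 kcal/mol, and eight of ten gaps move by no more than 0.9 kcal/mol; of the 196 pairs whose gap is called in the gas phase, the order in the conductor-like model of acetonitrile is the same in 183, the reverse in none and too close to call in 13; this pair is among those counted. For a further pair of this class, the gap in the gas phase carries over to the conductor-like model of acetonitrile as it is, within 0.9 kcal/mol in eight cases of ten; against a gap's 0.4 kcal/mol, a barrier's own median move is 3.0 kcal/mol: twice as much or more; none of these numbers says how accurate the continuum model is. With 1.3 kcal/mol, the move of this pair's gap lies beyond the allowance of 0.9 kcal/mol; the order of the two holds, with the chloro member the lower in the gas phase as in the conductor-like model of acetonitrile.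

How often such an estimate holds was counted on some computed cases of the class; for further cases it may hold less often.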